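On seeing `COC/[CH:9]=[CH:1]/[O:6][CH2:7][CH:2]=[CH2:5]` and `COC[C@H:9]([CH2:5][CH:2]=[CH2:7])[CH:1]=[O:6]`, the forecaster thought of six atoms set in a chair, passing from an allyl vinyl ether to an unsaturated aldehyde in a single sigmatropic shift. The drawn structures show what has to happen. O6-C7 breaks and C9-C5 forms. C1-O6 rises to a double bond, and so does C7-C2. C9-C1 drops to a single bond, and C2-C5 does likewise.

How high would the barrier be? The forecaster reasoned that the methoxymethyl arm on C9 was not conjugated to the reacting atoms and would cost almost nothing in the chair. It reasoned that the allyl part carried no substituent, so the barrier should lie close to that of the bare parent system. The forecaster thought that the arm might donate some electron density to the vinyl ether end, which should trim the value slightly.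

Where on the path would the transition state lie? The forecaster argued that the product should be much the more stable side, since a carbonyl group would replace a carbon-oxygen single bond and a carbon-carbon single bond would replace a pi bond. The forecaster concluded that a transition state of such a step should lean toward the reactant, and it guessed an early one. The forecaster pictured the oxygen-carbon bond as stretched but still recognisably a bond, and it expected the new carbon-carbon contact to be long.

Now the optimised geometry, whose reacting atoms form a ring of six atoms in a chair. The breaking bond begins with O6-C7 measuring 1.42 Å at the reactant end of the path. At the saddle point the structure has O6-C7 measuring 1.92 Å at the transition state. On this distance, the forecast of 1.92 Å for O6-C7 was exactly right, which counts as a hit.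

The other bond to ask about is the forming one. The same structure shows C9-C5 measuring 2.34 Å, and the path ends with C9-C5 measuring 1.55 Å at the product end of the path. The blind forecast of 2.30 Å for C9-C5 at the transition state was 0.04 Å too short, which counts as a hit.

What does the climb cost? For all energies, the level is B3LYP-D3(BJ)/def2-TZVP//B3LYP-D3(BJ)/def2-SVP in the gas phase and the energies are given in electronic energy, unless something else is named; a barrier is counted from the minimum at the reactant end of the path. The calculation gives a barrier in electronic energy above the minimum at the reactant end of the path at B3LYP-D3(BJ)/def2-TZVP//B3LYP-D3(BJ)/def2-SVP in the gas phase that comes to 24.9 kcal/mol. Set against that number, the blind forecast of 27.0 kcal/mol for the barrier in electronic energy above the minimum at the reactant end of the path at B3LYP-D3(BJ)/def2-TZVP//B3LYP-D3(BJ)/def2-SVP in the gas phase was 2.1 kcal/mol too high. The whole step comes with a -15.0 kcal/mol reaction energy in electronic energy between the minima at the two ends of the path at B3LYP-D3(BJ)/def2-TZVP//B3LYP-D3(BJ)/def2-SVP in the gas phase.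

How far have the bonds come at the saddle point? A word on the measures: bond orders are Wiberg bond orders in the IAO basis and charges are IAO charges, at B3LYP-D3(BJ)/def2-SVP. The analysis assigns a bond order of 0.44 for O6-C7 at the transition state and a bond order of 0.31 for C9-C5. In terms of progress, O6-C7 has made 54% of its change in bond order, while C9-C5 has made 32% of its change in bond order. The four bonds that only change their order can be read there too: the ring holds a bond order of 1.40 for C1-O6 and a bond order of 1.38 for C7-C2. Beside them stand a bond order of 1.48 for C9-C1 and a bond order of 1.55 for C2-C5. Along the path the bonds change in one stage.

That leaves the place of the transition state on the path. The two forming and breaking bonds have made 43% of their change in bond order on average at the transition state. As to its position, the blind forecast that the transition state would be early does not hold: this is a central transition state.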